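The bonds to be made and broken stand in the labelled reaction `CC[N:1](/[CH:9]=[N:7]/CC#N)[C:8](C)=O>>CC/[N:1]=[CH:9]/[N:7](CC#N)[C:8](C)=O`: C8-N7 forms and C8-N1 breaks. As drawn, from left to right, this step is a 1,3-shift of an acyl group between the two nitrogens of an amidine. The reactant is an open-chain acylated amidine. N1 carries three groups: an ethyl group, the acyl carbon C8 and the amidine carbon C9. C9 bears one hydrogen and is drawn with a double bond to N7. N7 carries a cyanomethyl group, whose methylene end links it to the cyano group. C8 is the carbonyl carbon of an acetyl group, with its oxygen and a methyl group beside the bond to nitrogen, and it is the atom that changes partner. The reactant and the product are isomers. In the product, C8 is bonded to N7, which now bears the acyl group, the cyanomethyl group and C9, each through a single bond. N1-C9 rises to a double bond, C9-N7 drops to a single bond, and N1 now bears the ethyl group and C9. Both barriers are electronic energies in the gas phase, counted from the reactant at its lowest located minimum, on geometries from B3LYP-D3(BJ)/def2-SVP. The barrier of this step: 41.0 kcal/mol at B3LYP-D3(BJ)/def2-SVP; 40.9 kcal/mol at B3LYP-D3(BJ)/def2-TZVP; the move, -0.1 kcal/mol. Computed alike, 86 steps of its class show a median move of +0.1 kcal/mol; eight of ten are found in the span from -0.5 kcal/mol to +1.0 kcal/mol: this step lies inside that span. The class's median move, +0.1 kcal/mol, is slight, and the allowance is what counts; for a next step computed alike, put the B3LYP-D3(BJ)/def2-TZVP barrier at the B3LYP-D3(BJ)/def2-SVP barrier plus the class's median, allowance 0.9 kcal/mol: in eight of ten cases or more a counted step stayed within the allowance. This step's own barriers, 41.0 kcal/mol at B3LYP-D3(BJ)/def2-SVP and 40.9 kcal/mol at B3LYP-D3(BJ)/def2-TZVP, differ by 0.1 kcal/mol; the sum with the median is 41.1 kcal/mol, 0.2 kcal/mol the distance left: within the allowance; on this step the median added makes the miss larger, not smaller. This step belongs to the 86 steps counted.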